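Take a look at this step with me: `Cl[C:5][CH2:8]Cc1ccccc1>>Cl/[CH:5]=[CH:8]\Cc1ccccc1`. What sits at the two labelled carbons on the left? C5 carries a chlorine atom and is bonded to C8, and those two partners are all it has. C8 carries two hydrogens, one of them named H8, and a benzyl group, a methylene unit joined to a phenyl ring. As drawn, from left to right, this step is a 1,2-shift of hydrogen in a singlet carbene. So what is the molecule on the left? You have a carbene: a divalent carbon, C5, at the end of a chain that runs through C8 and the methylene unit to the ring. And on the right? You have an alkene, with C5 and C8 as its two double-bonded carbons. Which bond is new on the product side? H8-C5 forms. Which one is gone? H8-C8 breaks, so H8 passes from C8 to C5. C8-C5 rises to a double bond. Now, what does each reacting carbon carry on the right? C5 holds the chlorine atom and the former H8. C8 holds one hydrogen and the benzyl group. As drawn, the chlorine atom and the benzyl group stand on the same side of the double bond.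

The comparison is of electronic energies in the gas phase; each reaction energy is taken between the reactant and the product, each at its lowest located minimum; one set of geometries, optimised at B3LYP-D3(BJ)/def2-SVP, serves both levels. This step's reaction energy reads -62.1 kcal/mol at B3LYP-D3(BJ)/def2-SVP and -60.3 kcal/mol at B3LYP-D3(BJ)/def2-TZVP; that is a shift of +1.8 kcal/mol. For this class (117 counted steps), the shift has its median at +1.5 kcal/mol; +0.7 kcal/mol to +2.2 kcal/mol holds eight of ten; this step is among those counted and lies inside that span. Given a further step of the class, the estimate of the reaction energy at B3LYP-D3(BJ)/def2-TZVP is the value at B3LYP-D3(BJ)/def2-SVP plus 1.5 kcal/mol, give or take 0.8 kcal/mol, that span's farthest reach from its median; it is the shift's spread that the margin measures: how near either level comes to the true value is another matter. This step by the rule: -62.1 kcal/mol plus 1.5 kcal/mol comes to -60.6 kcal/mol; the value computed at B3LYP-D3(BJ)/def2-TZVP is -60.3 kcal/mol, 0.3 kcal/mol away, inside the margin.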